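Question: for the cycloaddition of `C=CC(=C)C(F)(F)F` with `C=CC(=O)OC`, state what "the barrier" is and how the quoted number depends on how it is counted.

Read the structures as drawn. In the diene `FC(F)(F)[C:2]([CH:9]=[CH2:5])=[CH2:3]` the trifluoromethyl group sits on the inner carbon C2, next to the methylene end C3, while the other methylene end, C5, hangs on the unsubstituted C9. In `COC(=O)[CH:6]=[CH2:1]` the ester group sits on C6, and C1 is a plain methylene end. The new bonds are C5-C1 and C3-C6, and they close the cyclohexene ring of `COC(=O)[C@H:6]1[CH2:1][CH2:5][CH:9]=[C:2](C(F)(F)F)[CH2:3]1`. C9-C2 rises to a double bond. C5-C9, C2-C3 and C1-C6 each drop to a single bond. At the saddle point the reacting atoms form a ring of six atoms, in the endo shape, with the ester carbonyl group s-cis to the reacting C1-C6 double bond.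

The forecaster reasoned that the trifluoromethyl group pulls electron density out of the diene. It reasoned that the ester does the same to its alkene, so that the two partners should be poorly matched. The barrier was therefore expected to lie above that of an activated diene with the same acrylate. For the reaction energy the forecaster argued that trading two pi bonds for two sigma bonds should release a great deal of energy, and that neither substituent should alter this much.

One convention comes before any energy: what follows is electronic energy at ωB97M-V/def2-TZVP on geometries from B3LYP-D3(BJ)/def2-SVP in the gas phase wherever nothing else is named, with each barrier counted from the separated molecules. For this saddle point the calculation gives a 14.5 kcal/mol barrier in electronic energy above the separated molecules at ωB97M-V/def2-TZVP//B3LYP-D3(BJ)/def2-SVP in the gas phase. The blind forecast of 21.0 kcal/mol for the barrier in electronic energy above the separated molecules at ωB97M-V/def2-TZVP//B3LYP-D3(BJ)/def2-SVP in the gas phase lies 6.5 kcal/mol over the calculated value. Across the whole step the computed result is a reaction energy of -50.5 kcal/mol in electronic energy between the separate, relaxed molecules of the two sides at ωB97M-V/def2-TZVP//B3LYP-D3(BJ)/def2-SVP in the gas phase. On that quantity, the blind forecast of -39.0 kcal/mol for the reaction energy in electronic energy between the separate, relaxed molecules of the two sides at ωB97M-V/def2-TZVP//B3LYP-D3(BJ)/def2-SVP in the gas phase lies 11.5 kcal/mol over the calculated value.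

Now the level of theory: keeping the structures of the saddle point and of the minima on both sides as B3LYP-D3(BJ)/def2-SVP gave them, the barrier in electronic energy above the separated molecules in the gas phase is 7.1 kcal/mol at B3LYP-D3(BJ)/def2-SVP, 12.1 kcal/mol at B3LYP-D3(BJ)/def2-TZVP, 5.7 kcal/mol at PBE0-D3(BJ)/def2-SVP and 14.5 kcal/mol at ωB97M-V/def2-TZVP. Against the level of the geometries, going from B3LYP-D3(BJ)/def2-SVP to B3LYP-D3(BJ)/def2-TZVP//B3LYP-D3(BJ)/def2-SVP, in electronic energy in the gas phase, raises the barrier, counted from the separated molecules, by 5.0 kcal/mol. With the other functional, going from B3LYP-D3(BJ)/def2-SVP to PBE0-D3(BJ)/def2-SVP//B3LYP-D3(BJ)/def2-SVP, in electronic energy in the gas phase, lowers the barrier, counted from the separated molecules, by 1.4 kcal/mol. The medium is left. Going from the gas phase to a conductor-like polarizable continuum model of toluene at B3LYP-D3(BJ)/def2-SVP, in electronic energy, moves the barrier, counted from the separated molecules, by 0.0 kcal/mol, which counts as about the same. Going from the gas phase to a conductor-like polarizable continuum model of acetonitrile at B3LYP-D3(BJ)/def2-SVP, in electronic energy, moves the barrier, counted from the separated molecules, by 0.1 kcal/mol, which counts as about the same.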